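`C[n:1]1[n:6][n:4][c:2](-c2ccc(-c3ccco3)cc2)[n:5]1`

Four bonds to keep an eye on, C2-N4, N1-N6, C2-N5 and N6-N4, all in this reaction: `C[n:1]1[n:6][n:4][c:2](-c2ccc(-c3ccco3)cc2)[n:5]1>>C[N-:1][N+:5]#[C:2]c1ccc(-c2ccco2)cc1.[N:6]#[N:4]`.

As drawn, from left to right, this step is a loss of dinitrogen from a 2,5-disubstituted tetrazole to a nitrile imine.

The reactant is a single molecule. Its five-membered ring holds four nitrogens and one carbon, and going round it the atoms run N1, N6, N4, C2, N5 and back to N1. N1 carries the methyl group, the only substituent on a ring nitrogen. N6, N4 and N5 carry nothing beyond their ring neighbours. C2 carries the aryl group: a benzene ring bonded to C2 through one of its carbons, with a furan ring on the para carbon of that benzene ring. The furan is joined through the carbon next to its oxygen. No bond in the aryl group or the methyl group is among those that change.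

All five ring atoms stand at a bond that changes. Two ring bonds break, C2-N4 and N1-N6. These two flank the N6-N4 pair, so N6 and N4 come out of the ring as one unit and the ring is open. N5 stays bonded to both N1 and C2.

Two molecules are on the right-hand side. One is dinitrogen, with N6-N4 as its triple bond. The other is an open chain running from N1 through N5 to C2, in which C2-N5 is a new triple bond. N1 now bears the methyl group and a formal negative charge, N5 bears a formal positive charge, and C2 bears the aryl group, with N5 as its one other neighbour.

Counted from the reactant at its lowest located minimum; in this class one molecule passes through the saddle point; all at B3LYP-D3(BJ)/def2-SVP, geometries and harmonic frequencies too, as an ideal gas at 298.15 K and 1 atm.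

A Gibbs free energy of activation adds to the electronic barrier the changes in zero-point energy, thermal enthalpy and, times minus the temperature, entropy.

A correction of -4.9 kcal/mol leads from 43.9 kcal/mol in electronic energy to 39.0 kcal/mol in free energy.

By itself the entropy term is -1.8 kcal/mol: on one molecule's way to the saddle point, translation and nearly all rotation stay as they were.

197 reactions counted for the class: a median correction of -4.7 kcal/mol, four in five between -5.0 kcal/mol and -4.1 kcal/mol; here it lies inside that range.

Among these reactions a correction of -4.7 kcal/mol brought the electronic barrier to the one in free energy, within a margin of 0.6 kcal/mol, in at least four cases in five.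

43.9 kcal/mol less 4.7 kcal/mol leaves 39.2 kcal/mol; computed: 39.0 kcal/mol; the gap, 0.2 kcal/mol, lies inside the margin.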